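In `C[N+:1]([CH-:8][C:3](C(F)F)=[CH2:7])=[CH2:9]` a methyl group sits on N1, which carries the formal positive charge and a double bond to the methylene end C9. The formal negative charge lies on C8, a carbon with one hydrogen, bonded to N1. C8 is also bonded to C3, which bears the difluoromethyl group and a double bond to another methylene end, C7. The product side is `C[N:1]1[CH:8]=[C:3](C(F)F)[CH2:7][CH2:9]1`. As drawn, from left to right, this step is a 1,5-electrocyclisation of a C-vinyl azomethine ylide. C9-C7 is the new bond, and it closes a neutral five-membered ring of one nitrogen and four carbons, in the sequence N1, C8, C3, C7, C9. The drawing shows no bond broken outright. N1-C9 drops to a single bond, C3-C7 drops to a single bond, and C8-C3 rises to a double bond. Reaction energies are differences between the reactant and the product, each at its lowest located minimum; all energies are electronic energies in the gas phase; only the level of the energy changes: the geometries are those of B3LYP-D3(BJ)/def2-SVP. For this step the calculation gives a reaction energy of -39.9 kcal/mol at B3LYP-D3(BJ)/def2-SVP and of -45.7 kcal/mol at ωB97M-V/def2-TZVP: a shift of -5.8 kcal/mol. Among the 124 steps counted for this class, the same change of level shifts the reaction energy by -6.4 kcal/mol in the median, by -8.1 kcal/mol to -3.9 kcal/mol in eight of ten; among those counted, this step lies inside that span. On a further step of the class, take 6.4 kcal/mol off the value at B3LYP-D3(BJ)/def2-SVP, and the result estimates its reaction energy at ωB97M-V/def2-TZVP, give or take 2.5 kcal/mol (how far the span above reaches from its median); what the margin covers is the shift's spread among the counted steps, not the error of either level. Applied to this step, the rule turns -39.9 kcal/mol into -46.3 kcal/mol (less 6.4 kcal/mol); the calculation at ωB97M-V/def2-TZVP has -45.7 kcal/mol, a gap of 0.6 kcal/mol, inside the margin.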